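`C/[N:3]=[C:1](O)/[CH:8]=[CH:5]\C`

One group is changed between the two reactants, and it stands on C1. The hydroxy member is `C/[N:3]=[C:1](O)/[CH:8]=[CH:5]\C`, the amino member is `C/[N:3]=[C:1](N)/[CH:8]=[CH:5]\C`; every other atom is the same in both.

Where does C1 sit among the reacting atoms? In the reactant it is doubly bonded to N3 and singly bonded to C8, and C8 is doubly bonded to C5. The two ends of this chain, C5 and N3, are not bonded to each other.

What has to change to reach the product? C5-N3 forms and closes a ring, as `C/[N:3]=[C:1](O)/[CH:8]=[CH:5]\C>>C[N:3]1[C:1](O)=[CH:8][CH:5]1C` shows for the hydroxy member. C8-C5 drops to a single bond, C1-C8 rises to a double bond, and C1-N3 drops to a single bond. The varied group is thus on an atom that keeps its neighbours while two of its bonds change order. At the transition state the reacting atoms form a ring of four atoms.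

How high is the barrier in each member, and what does the exchange of the group do to it? For the energies, the level is B3LYP-D3/TZVP in the gas phase and the energies are given in electronic energy, unless something else is named; a barrier is counted from the reactant as the data set optimised it on its own. The energies are the RGD1 data set's own, at B3LYP-D3/TZVP; the set assigned each saddle point to its reaction with a trained classifier and reports no path followed from any of them at a DFT level; bond orders and charges are ours, at B3LYP-D3(BJ)/def2-SVP on the data set's geometries. The calculation finds that from the amino member to the hydroxy member the barrier in electronic energy at B3LYP-D3/TZVP in the gas phase (above the reactant as the data set optimised it on its own) goes up by 1.4 kcal/mol, from 48.7 kcal/mol to 50.1 kcal/mol.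

What does the new bond look like at each saddle point? For this question, by bond order is meant the Wiberg bond order in the IAO basis, at B3LYP-D3(BJ)/def2-SVP on the data set's geometries. Set side by side, the two members are about the same in the C5-N3 distance and the share of its change in bond order that C5-N3 has made, all at the transition state.

Where does the saddle point stand between the reactant and the product? By the computed structures, the transition state is central in both members.

What does the closed ring come to in energy in each member? In the comparison of the two, the reaction energy in electronic energy at B3LYP-D3/TZVP in the gas phase (between the molecules of the two sides, each as the data set optimised it on its own) for the amino member, 22.0 kcal/mol, is lower than that for the hydroxy member, 23.7 kcal/mol.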